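In `O=[C:6]=[CH:2]C(F)(F)F`, C2 bears a hydrogen atom and a trifluoromethyl group, and C6 is the carbonyl carbon. In `CC(C)[C:8](C)=[C:9]=O`, C8 bears a methyl group and an isopropyl group, and C9 is the carbonyl carbon. The product side holds one molecule, `CC(C)[C@:8]1(C)[C:6](=O)[C@@H:2](C(F)(F)F)[C:9]1=O`. As drawn, from left to right, this step is a [2+2] cycloaddition of two ketenes to a cyclobutane-1,3-dione. The product contains a single four-membered ring, built solely from the four carbon atoms of the two ketene units. C2-C9 forms, joining the carbon that bears the trifluoromethyl group to the carbonyl carbon of the other ketene. C6-C8 forms, joining the carbonyl carbon of the fluorinated ketene to the carbon that bears the methyl and isopropyl groups. C2-C6 drops to a single bond, and this was the carbon-carbon double bond of the fluorinated ketene. C8-C9 drops to a single bond, and this was the carbon-carbon double bond of the other ketene. C6 and C9 each stand between C2 and C8 in the ring. The product is drawn with a defined configuration at C2 and at C8. Each reaction energy is taken between the separate, relaxed molecules of the two sides; both levels are run on one set of geometries, from B3LYP-D3(BJ)/def2-SVP; the energies are electronic, in the gas phase. The reaction energy of this step is -30.7 kcal/mol at B3LYP-D3(BJ)/def2-SVP, -21.6 kcal/mol at B3LYP-D3(BJ)/def2-TZVP; the shift is +9.1 kcal/mol. In this class, with 52 steps counted, the median shift is +6.9 kcal/mol and eight of ten fall between +6.0 kcal/mol and +8.0 kcal/mol; among those counted, this step lies over that span. Given a further step of the class, add 6.9 kcal/mol to its reaction energy at B3LYP-D3(BJ)/def2-SVP to estimate the one at B3LYP-D3(BJ)/def2-TZVP; 1.1 kcal/mol is the margin, as far as that span reaches from the median; the margin is on the shift between the two levels alone, not on how accurate either level is. On this step: -30.7 kcal/mol plus 6.9 kcal/mol gives -23.8 kcal/mol, against -21.6 kcal/mol at B3LYP-D3(BJ)/def2-TZVP, a gap of 2.2 kcal/mol, outside the margin; the rule aside, 9.1 kcal/mol separates the value at B3LYP-D3(BJ)/def2-SVP from the value at B3LYP-D3(BJ)/def2-TZVP. With the geometries unchanged, a better level, ωB97M-V/def2-TZVP, gives this step a reaction energy of -28.9 kcal/mol.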